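What has to be made and what has to go in `C/[N+:1]([O-:5])=[CH:4]/c1cccs1.C1[CH:8]=[CH:9]1>>C[N:1]1[O:5][C@H:9]2C[C@H:8]2[C@H:4]1c1cccs1`? Two bonds form: C4-C8 forms between the carbon bearing the thiophene ring and one alkene carbon, and O5-C9 forms between the oxygen and the other alkene carbon. C4-N1 drops to a single bond, and C8-C9 drops to a single bond. The product holds a five-membered ring of N1, O5, C9, C8 and C4, and the three-membered ring stays on at C8 and C9.

The step drawn here, read from left to right, is a 1,3-dipolar cycloaddition of a nitrone to an alkene.

The saddle point between these two ends is exo. How high is it? Before that can be answered, three things have to be known: which kind of energy is meant, from which zero it is counted, and at which level of theory. A convention is needed: unless the sentence names something else, read every energy as electronic energy at ωB97M-V/def2-TZVP on geometries from B3LYP-D3(BJ)/def2-SVP in the gas phase and every barrier as measured from the complex of the two partners. On that convention the calculation finds a barrier of 16.7 kcal/mol at ωB97M-V/def2-TZVP//B3LYP-D3(BJ)/def2-SVP in the gas phase, in electronic energy, above the complex of the two partners.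

What does zero-point energy do to that figure? The saddle point then stands at a barrier of 17.2 kcal/mol at ωB97M-V/def2-TZVP//B3LYP-D3(BJ)/def2-SVP in the gas phase, in electronic energy with zero-point energy, above the complex of the two partners. And enthalpy? The next entry is a barrier of 15.9 kcal/mol at ωB97M-V/def2-TZVP//B3LYP-D3(BJ)/def2-SVP in the gas phase, in enthalpy, above the complex of the two partners.

Next comes the quantity that enters a rate expression: the height of the saddle point with the thermal population of all motions counted in. With every vibration treated as harmonic, the step has a barrier of 20.4 kcal/mol at ωB97M-V/def2-TZVP//B3LYP-D3(BJ)/def2-SVP in the gas phase, in free energy (harmonic, 1 atm), above the complex of the two partners. What happens once the low modes are handled differently? The answer is a barrier of 19.0 kcal/mol at ωB97M-V/def2-TZVP//B3LYP-D3(BJ)/def2-SVP in the gas phase, in free energy (low modes after Grimme, 1 atm), above the complex of the two partners. Does the standard state matter? The harmonic treatment gives a barrier of 20.4 kcal/mol at ωB97M-V/def2-TZVP//B3LYP-D3(BJ)/def2-SVP in the gas phase, in free energy (harmonic, 1 M), above the complex of the two partners. The other treatment of the low modes gives a barrier of 19.0 kcal/mol at ωB97M-V/def2-TZVP//B3LYP-D3(BJ)/def2-SVP in the gas phase, in free energy (low modes after Grimme, 1 M), above the complex of the two partners.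

How much then hangs on the method, with the structures left untouched? Keeping the structures of the saddle point and of the minima on both sides as B3LYP-D3(BJ)/def2-SVP gave them, the barrier in electronic energy above the complex of the two partners in the gas phase is 13.8 kcal/mol at B3LYP-D3(BJ)/def2-SVP, 18.0 kcal/mol at M06-2X/def2-TZVP, 14.9 kcal/mol at PBE0-D3(BJ)/def2-TZVP, 17.9 kcal/mol at ωB97X-D/6-311+G(d,p) and 16.7 kcal/mol at ωB97M-V/def2-TZVP. Each shift needs checking against the geometry's own level. For the first of these methods, in electronic energy in the gas phase, the change from B3LYP-D3(BJ)/def2-SVP to M06-2X/def2-TZVP//B3LYP-D3(BJ)/def2-SVP raises the barrier, counted from the complex of the two partners, by 4.2 kcal/mol. For the second, in electronic energy in the gas phase, the change from B3LYP-D3(BJ)/def2-SVP to PBE0-D3(BJ)/def2-TZVP//B3LYP-D3(BJ)/def2-SVP raises the barrier, counted from the complex of the two partners, by 1.1 kcal/mol. For the third, in electronic energy in the gas phase, the change from B3LYP-D3(BJ)/def2-SVP to ωB97X-D/6-311+G(d,p)//B3LYP-D3(BJ)/def2-SVP raises the barrier, counted from the complex of the two partners, by 4.1 kcal/mol.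

Where does the step lead? The geometry's own level reports a reaction energy of -37.3 kcal/mol at B3LYP-D3(BJ)/def2-SVP in the gas phase, in electronic energy, between the minima at the two ends of the path. The path closes with a reaction energy of -45.8 kcal/mol at ωB97M-V/def2-TZVP//B3LYP-D3(BJ)/def2-SVP in the gas phase, in electronic energy, between the minima at the two ends of the path.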